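`Fc1ccccc1[C:9]#[N+:6][S-:1].c1cc([C:2]#[CH:8])co1`

Note to self, reading outward from the reacting atoms: C9 carries a phenyl ring with a fluorine on the ring carbon next to the point of attachment. C9 is tied by a triple bond to N6, which has a formal positive charge, and N6 is bound to S1, which has a formal negative charge. On the other molecule, a terminal alkyne, C2 carries a furan ring, joined through a ring carbon one atom away from the ring oxygen. C2 is tied by a triple bond to C8, the end carbon, which has one hydrogen. The whole step as drawn: `Fc1ccccc1[C:9]#[N+:6][S-:1].c1cc([C:2]#[CH:8])co1>>Fc1ccccc1-[c:9]1[n:6][s:1][cH:8][c:2]1-c1ccoc1`. As drawn, from left to right, this step is a 1,3-dipolar cycloaddition of a nitrile sulfide to an alkyne.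

Two bonds are new on the product side. C9-C2 forms between the carbon with the fluorophenyl group and the carbon with the furan ring. S1-C8 forms between the sulfur and the end carbon of the alkyne. No bond between labelled atoms is gone. C9-N6 and C2-C8 are drawn as triple bonds on the left and as ring bonds on the right. The product is one neutral molecule, with a ring of five atoms running C9, N6, S1, C8, C2 and back to C9. The formal charges on N6 and S1 are absent from this drawing. Sulfur and nitrogen are neighbours in the new ring, the two ring substituents stand on the neighbouring carbons C9 and C2, and C8 has the one ring hydrogen.

Only the level of the energy changes: the geometries are those of B3LYP-D3(BJ)/def2-SVP; all energies are electronic energies in the gas phase; by reaction energy is meant the difference between the separate, relaxed molecules of the two sides. At B3LYP-D3(BJ)/def2-SVP this step's reaction energy is -77.9 kcal/mol; at ωB97M-V/def2-TZVP it is -86.2 kcal/mol; that is a shift of -8.3 kcal/mol. Among the 396 steps counted for this class, the shift has its median at -6.5 kcal/mol; -8.3 kcal/mol to -4.7 kcal/mol holds eight of ten; this step, one of those counted, lies at the lower end of that span. As to a further step of the class, the class's rule gives its reaction energy at ωB97M-V/def2-TZVP as the one at B3LYP-D3(BJ)/def2-SVP less 6.5 kcal/mol, give or take 1.8 kcal/mol, as far as that span reaches from the median; the margin is on the shift between the two levels alone, not on how accurate either level is. This step by the rule: -77.9 kcal/mol less 6.5 kcal/mol comes to -84.4 kcal/mol, where ωB97M-V/def2-TZVP gives -86.2 kcal/mol, 1.8 kcal/mol away, inside the margin.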